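`O=[CH:3][C:7]1([CH:5]=O)CC1`

Four atoms make up the ring of reacting atoms at the saddle point: C3, C7, C5 and H5. In the reactant `O=[CH:3][C:7]1([CH:5]=O)CC1` the carbon C7 belongs to a three-membered carbon ring and carries two aldehyde groups, one built on C3 and one built on C5. H5 is the aldehyde hydrogen on C5.

What has to happen for formaldehyde to leave? C5-H5 breaks and C3-H5 forms, so the hydrogen passes from one aldehyde carbon to the other. C7-C3 breaks, which sets the carbon C3 free with its oxygen and its two hydrogens as `C=O`. What remains is `O=[C:5]=[C:7]1CC1`, in which C5-C7 rises to a double bond and C5 keeps its oxygen. The whole change is written `O=[CH:3][C:7]1([CH:5]=O)CC1>>O=[CH2:3].O=[C:5]=[C:7]1CC1`.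

Where do the geometries come from? The saddle point and the minima on both sides of it were optimised at B3LYP-D3(BJ)/def2-SVP, in the gas phase. Every other level named below is a single point on those structures.

How are the energies counted? Throughout, barriers are counted from the minimum at the reactant end of the path; unless something else is named they are given in electronic energy, in the gas phase, at B3LYP-D3(BJ)/def2-SVP.

How high is the barrier at the geometry's own level? The climb to the four-membered ring of reacting atoms comes out as a barrier of 72.7 kcal/mol in electronic energy above the minimum at the reactant end of the path at B3LYP-D3(BJ)/def2-SVP in the gas phase.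

What remains when the dispersion term is left away? The result is a barrier of 72.3 kcal/mol in electronic energy above the minimum at the reactant end of the path at B3LYP/def2-SVP//B3LYP-D3(BJ)/def2-SVP in the gas phase.

What do the two other levels say of the same climb? One of them yields a barrier of 76.9 kcal/mol in electronic energy above the minimum at the reactant end of the path at M06-2X/def2-TZVP//B3LYP-D3(BJ)/def2-SVP in the gas phase. The other yields a barrier of 76.5 kcal/mol in electronic energy above the minimum at the reactant end of the path at ωB97M-V/def2-TZVP//B3LYP-D3(BJ)/def2-SVP in the gas phase.

How do the two ends of the path compare in energy? At the geometry's own level the calculation finds a 39.0 kcal/mol reaction energy in electronic energy between the minima at the two ends of the path at B3LYP-D3(BJ)/def2-SVP in the gas phase. Next to it stands a 38.0 kcal/mol reaction energy in electronic energy between the minima at the two ends of the path at B3LYP/def2-SVP//B3LYP-D3(BJ)/def2-SVP in the gas phase. The third level has a 38.9 kcal/mol reaction energy in electronic energy between the minima at the two ends of the path at M06-2X/def2-TZVP//B3LYP-D3(BJ)/def2-SVP in the gas phase, and the fourth has a 40.9 kcal/mol reaction energy in electronic energy between the minima at the two ends of the path at ωB97M-V/def2-TZVP//B3LYP-D3(BJ)/def2-SVP in the gas phase.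

Now the shifts of the barrier against the geometry's own level, in the same order. What does the dispersion term do? At B3LYP-D3(BJ)/def2-SVP, in electronic energy, the D3(BJ) dispersion term moves the barrier, counted from the minimum at the reactant end of the path, by 0.4 kcal/mol, which counts as about the same.

And the third level? In electronic energy in the gas phase, the change from B3LYP-D3(BJ)/def2-SVP to M06-2X/def2-TZVP//B3LYP-D3(BJ)/def2-SVP raises the barrier, counted from the minimum at the reactant end of the path, by 4.3 kcal/mol.

And the fourth? In electronic energy in the gas phase, the change from B3LYP-D3(BJ)/def2-SVP to ωB97M-V/def2-TZVP//B3LYP-D3(BJ)/def2-SVP raises the barrier, counted from the minimum at the reactant end of the path, by 3.9 kcal/mol.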